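`COC(=O)C[N+:9](=[CH2:2])[B-:3](F)(F)[CH2:4]/[CH:6]=[CH:8]/C`

Student: What happens to the chain on boron in this adduct?

Tutor: Does C8-C2 close before C4-B3 opens, or do the two bonds change as one event? Start from the structures: `COC(=O)C[N+:9](=[CH2:2])[B-:3](F)(F)[CH2:4]/[CH:6]=[CH:8]/C>>COC(=O)C[N:9]([CH2:2][C@H:8](C)[CH:6]=[CH2:4])[B:3](F)F`. The step drawn here, read from left to right, is a transfer of the allyl group from boron to the imine carbon within the adduct of an allylborane with an imine, over a ring of six, giving an aminoborane.

Read the left side atom by atom. N9 carries the formal plus charge, a double bond to C2, and a methylene bearing the ester group. B3, bonded to N9, carries the formal minus charge, two fluorines and C4. From C4 the chain runs to C6, which is double-bonded to C8, and C8 bears a methyl group. Counting from C2 through N9, B3, C4 and C6 to C8 gives six atoms. Now compare the right side: one bond forms, C8-C2, and one breaks, C4-B3. In the same step C6-C4 rises to a double bond, while C8-C6 and N9-C2 each drop to a single bond.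

How long are the two reacting bonds at the saddle point, and how far has each come? The six atoms lie in a boat there, with a single imaginary frequency of 446i cm-1. The calculation finds 2.11 Å for C8-C2 and 1.90 Å for C4-B3 at the transition state. At the ends of the path stand C4-B3 measuring 1.63 Å at the reactant end of the path and C8-C2 measuring 1.55 Å at the product end of the path. For the progress of each bond, note that charges are IAO charges and bond orders are Wiberg bond orders in the IAO basis, at B3LYP-D3(BJ)/def2-SVP. C8-C2 stands at 45% of its change in bond order at the transition state, and C4-B3 stands at 39% of its change in bond order. The transition state is central, and the path runs in one stage. Now the opening question: along the path C8-C2 and C4-B3 change together.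

Does C2 take up charge as C8 arrives? For C2, the path runs from a charge of -0.04 e on C2 at the reactant end of the path to a charge of -0.11 e on C2 at the transition state. Its partner shows a charge of -0.14 e on C8 at the reactant end of the path and a charge of -0.14 e on C8 at the transition state.

How high is the pass, and where does the step end? Note that energies are given in electronic energy at ωB97M-V/def2-TZVP//B3LYP-D3(BJ)/def2-SVP in the gas phase and a barrier is counted from the reactant at its lowest located minimum, unless something else is named. Crossing this saddle point takes a 16.2 kcal/mol barrier at ωB97M-V/def2-TZVP//B3LYP-D3(BJ)/def2-SVP in the gas phase, in electronic energy, above the reactant at its lowest located minimum. The step closes with a reaction energy of -25.8 kcal/mol at ωB97M-V/def2-TZVP//B3LYP-D3(BJ)/def2-SVP in the gas phase, in electronic energy, between the reactant and the product, each at its lowest located minimum.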